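Question: for the rearrangement `O=[C:9](O)[CH:7](O)[C-:8]=[NH2+:4]>>O=[C:9](O)/[C:8]([NH2:4])=[CH:7]\O`, say which bonds change, follow the carboxyl carbon along the path, and give the height of the barrier.

Answer. Start with the groups as drawn in the reactant `O=[C:9](O)[CH:7](O)[C-:8]=[NH2+:4]`. C7 is a carbon with four single bonds: it carries one hydrogen, a hydroxyl group, the carboxylic acid carbon C9 and the neighbour C8. C8 has only two partners, C7 and N4. It is drawn with a negative formal charge and a double bond to N4, which carries two hydrogens and a positive formal charge. C9 holds a carbonyl oxygen and a hydroxyl group of its own, and these stay on it throughout.

In the product `O=[C:9](O)/[C:8]([NH2:4])=[CH:7]\O` the acid group sits on C8. The amino group is on C8 as well, the formal charges are gone, and C7 keeps its hydrogen and its hydroxyl group. Reading the two drawings against each other gives four changes. C9-C8 forms. C9-C7 breaks. C8-N4 drops to a single bond. C8-C7 rises to a double bond. The acid group therefore moves from one carbon to the adjacent one, and the three carbons C7, C8 and C9 make up the three-membered ring of the transition state.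

Three things remain open. Where does C9 stand between its two partners at chosen points of the path? Do the new bond and the old bond change one by one, or as a pair? How high is the barrier?

Two conventions are needed for what comes next. For the bonding, by bond order is meant the Wiberg bond order in the IAO basis, by charge the IAO charge. For the energies, the level is B3LYP-D3(BJ)/def2-SVP in the gas phase and the energies are given in electronic energy, unless something else is named; a barrier is counted from the minimum at the reactant end of the path.

Look at the reactant end of the path, at the distance of C9 from each of the two carbons. The calculation finds that 3% into the stretch of the path in which the bonds change, the electronic energy at B3LYP-D3(BJ)/def2-SVP in the gas phase stands at 10.5 kcal/mol above the minimum at the reactant end of the path; C9-C8 is 2.14 Å long (bond order 0.08), C9-C7 is 1.58 Å long (0.84).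

The next thing to look at is the same pair of distances on the product side of the summit, with the two bond orders beside them. There, 77% into that stretch the energy stands at 0.4 kcal/mol; C9-C8 is 1.53 Å long (bond order 0.97), C9-C7 is 2.08 Å long (0.14).

On the question of sequence, the calculation finds that along the path C9-C8 and C9-C7 change together. As to the summit itself, the transition state comes at 37% of the stretch of the path in which the bonds change.

Finally the height. For the migration of the acid group the calculation gives a barrier of 26.0 kcal/mol in electronic energy above the minimum at the reactant end of the path at B3LYP-D3(BJ)/def2-SVP in the gas phase. With the energy taken again on the same geometry, it gives a barrier of 29.2 kcal/mol in electronic energy above the minimum at the reactant end of the path at ωB97M-V/def2-TZVP//B3LYP-D3(BJ)/def2-SVP in the gas phase.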